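`C=C1[CH-:4][C@@H:3](O)[N+:8]1=C`

A: Two bonds carry this step. C3-N8 breaks, and C3-C4 rises to a double bond. The whole change is `C=C1[CH-:4][C@@H:3](O)[N+:8]1=C>>C=C(/[CH:4]=[CH:3]/O)[N:8]=C`.

B: Read me the starting structure.

A: The reactant `C=C1[CH-:4][C@@H:3](O)[N+:8]1=C` is a four-membered ring. N8 bears the formal positive charge and an exocyclic methylene group. C4 bears the formal negative charge. C3 lies between them and holds the hydroxyl group. The fourth ring atom is a carbon with a methylene group of its own.

B: And once the ring is open?

A: The product `C=[N:8]C(=C)/[CH:4]=[CH:3]/O` is an open chain with no formal charges. N8 keeps its methylene group and its bond to the former ring carbon. C4 and C3 are now the two ends of a carbon-carbon double bond, with the hydroxyl group still on C3.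

B: So a ring opens and two formal charges vanish in the same step. How high is the barrier, and how does that number depend on the level that is asked?

A: The convention comes ahead of any number: unless something else is named, an energy here is an electronic energy at B3LYP-D3(BJ)/def2-SVP in the gas phase, and a barrier is counted from the minimum at the reactant end of the path. The saddle point and the minima on both sides were optimised at B3LYP-D3(BJ)/def2-SVP; every other level is a single point on those geometries.

B: Then which levels are there, and in what order do you take them?

A: The geometry's own level without its dispersion term, then the two levels with the triple-zeta basis set.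

B: Begin with the dispersion term. What does it do to this barrier?

A: For this saddle point, at B3LYP-D3(BJ)/def2-SVP, in electronic energy, the D3(BJ) dispersion term moves the barrier, counted from the minimum at the reactant end of the path, by 0.1 kcal/mol, which counts as about the same.

B: Next level, then.

A: In the calculation, set against B3LYP-D3(BJ)/def2-SVP, M06-2X/def2-TZVP//B3LYP-D3(BJ)/def2-SVP raises the barrier, counted from the minimum at the reactant end of the path, by 1.5 kcal/mol, both in electronic energy in the gas phase.

B: And the remaining one?

A: There, set against B3LYP-D3(BJ)/def2-SVP, ωB97M-V/def2-TZVP//B3LYP-D3(BJ)/def2-SVP moves the barrier, counted from the minimum at the reactant end of the path, by 0.7 kcal/mol, which counts as about the same, both in electronic energy in the gas phase.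

B: Those are the shifts. Now give me the barriers themselves, in the same order of levels.

A: Computed for the ring opening, on the geometries optimised at B3LYP-D3(BJ)/def2-SVP, the saddle point's and those of the minima on both sides, the barrier in electronic energy above the minimum at the reactant end of the path in the gas phase comes to 4.4 kcal/mol at B3LYP-D3(BJ)/def2-SVP, 4.3 kcal/mol at B3LYP/def2-SVP, 5.9 kcal/mol at M06-2X/def2-TZVP and 5.1 kcal/mol at ωB97M-V/def2-TZVP.

B: What about the reaction energy, from the ring to the open chain?

A: At the geometry's own level the step has a reaction energy in electronic energy between the minima at the two ends of the path at B3LYP-D3(BJ)/def2-SVP in the gas phase that comes to -49.8 kcal/mol.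

B: With the dispersion term left out?

A: That single point yields a reaction energy in electronic energy between the minima at the two ends of the path at B3LYP/def2-SVP//B3LYP-D3(BJ)/def2-SVP in the gas phase that comes to -49.9 kcal/mol.

B: And the two remaining levels?

A: One of them returns a reaction energy in electronic energy between the minima at the two ends of the path at M06-2X/def2-TZVP//B3LYP-D3(BJ)/def2-SVP in the gas phase that comes to -51.2 kcal/mol.

B: The other?

A: It comes out with a reaction energy in electronic energy between the minima at the two ends of the path at ωB97M-V/def2-TZVP//B3LYP-D3(BJ)/def2-SVP in the gas phase that comes to -51.4 kcal/mol.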